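What sits on the reacting atoms? The reaction as drawn is `N#Cc1ccc([C:8](=[CH2:7])/[CH:2]=[CH:6]\[CH3:1])cc1>>N#Cc1ccc(/[C:8]([CH3:7])=[CH:2]/[CH:6]=[CH2:1])cc1`. C8 carries a phenyl ring with a cyano group para to it, and the same carbon also carries the methylene end C7 and the chain carbon C2. C2 and C6 bear one hydrogen each. C1 is a methyl carbon, and H1 is one of its three hydrogens.

How are these atoms joined in the reactant? Five carbons form an unbranched chain that runs C1, C6, C2, C8, C7. C8-C7 and C6-C2 are double bonds, while C2-C8 and C1-C6 are single bonds, so the reactant is a diene with a methyl group on one end of the chain. As drawn, C8 and C1 stand on the same side of the C6-C2 double bond.

What has to change on the way to the product? H1 leaves C1, one end of the chain, and ends up on C7, the other end. H1-C7 forms and H1-C1 breaks. In the same step, C1-C6 rises to a double bond, C2-C8 rises to a double bond, C6-C2 drops to a single bond and C8-C7 drops to a single bond.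

What does the product look like? It is again a diene. C7 is now a methyl carbon on C8, and C1 is now a methylene end. C8 keeps the phenyl ring, and at the C2-C8 double bond the drawn product has C7 and C6 on the same side. None of the bonds that change touches the phenyl ring or the cyano group.

What barrier stands in the way of this hydrogen shift?

No structure was relaxed in a solvent: each number there rests on single points at the gas-phase geometries and is set against the gas phase; energies are electronic, at B3LYP-D3(BJ)/def2-SVP, the barrier counted from the minimum at the reactant end of the path; 0.5 kcal/mol or less counts as about the same. The calculation gives the hydrogen shift a barrier of 32.3 kcal/mol in the gas phase. In acetonitrile the conductor-like model lowers the barrier by 0.3 kcal/mol and SMD lowers it by 0.5 kcal/mol: both count as about the same as in the gas phase. In toluene the conductor-like model lowers the barrier by 0.1 kcal/mol and SMD lowers it by 0.2 kcal/mol: both count as about the same as in the gas phase. Between the two solvents in the conductor-like model the barrier differs by 0.2 kcal/mol, which counts as about the same.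

Charges are IAO charges. The named atoms are the chain carbons C1, C6, C2, C8 and C7 and the migrating hydrogen H1: H1-C7 forms, H1-C1 breaks, C1-C6 and C2-C8 rise to double bonds, and C6-C2 and C8-C7 drop to single bonds. At the transition state the named atoms bear about as much charge, signs aside, as at the reactant end of the path. Of every 100 steps computed alike whose named atoms bear about as much charge, signs aside, at the transition state, acetonitrile in the conductor-like model lowers the barrier in 51, leaves it about the same in 33 and raises it in 16: this step is one of the 33 with about the same barrier; in SMD acetonitrile leaves this step's barrier about the same.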